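`CC(=O)c1ccc([C:1]2=[C:2](Cl)[C:5](=[O:3])[C:4](=[O:8])[O:10]2)cc1>>CC(=O)c1ccc([C:1]([C:2](Cl)=[C:5]=[O:3])=[O:10])cc1.[C-:4]#[O+:8]`

`CC(C)C[C:1]1=[C:2](Cl)[C:5](=[O:3])[C:4](=[O:8])[O:10]1>>CC(C)C[C:1]([C:2](Cl)=[C:5]=[O:3])=[O:10].[C-:4]#[O+:8]`

Taken from left to right as drawn, the one reaction is a loss of carbon monoxide from a furan-2,3-dione to an alpha-oxoketene and so is the other.

Same core in both: the left-hand side is one molecule, a five-membered ring of C1, C2, C5, C4 and O10, with chlorine on C2, O3 double-bonded to C5 and O8 double-bonded to C4. The right-hand side is two molecules: carbon monoxide, made of C4 and O8, and an open chain. In that chain C1 is a ketone carbon carrying O10, C2 carries the chlorine, and C5 is the ketene carbon carrying O3.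

Two bonds break, O10-C4 and C4-C5, and the ring opens. O10-C1 rises to a double bond. C5-C2 rises to a double bond. C2-C1 drops to a single bond. C4-O8 is drawn double on the left and triple on the right.

The one changed group sits on C1 on both sides, directly on an atom whose bonds change. In the 4-acetylphenyl member it is a benzene ring joined to C1 through one ring carbon, and the acetyl group stands para to that carbon, away from the atoms whose bonds change. In the isobutyl member it is a branched chain joined to C1 through its methylene carbon, and the branching carbon with its two methyl groups stands one bond beyond that methylene.

Neither the kind of energy nor the medium changes: each number is an electronic reaction energy in the gas phase; lower means further towards the negative; at 1.0 kcal/mol or less apart, two reaction energies are too close to call; the four numbers rest on the structures optimised at B3LYP-D3(BJ)/def2-SVP; a reaction energy is, for both members, the difference between the separate, relaxed molecules of the two sides, left-hand side subtracted from right-hand side.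

The 4-acetylphenyl member has a reaction energy of 28.8 kcal/mol at B3LYP-D3(BJ)/def2-SVP, the isobutyl member one of 26.2 kcal/mol, so that the isobutyl member lies 2.6 kcal/mol lower.

For the reaction energy at B3LYP-D3(BJ)/def2-TZVP the calculation returns 22.2 kcal/mol for the 4-acetylphenyl member and 20.3 kcal/mol for the isobutyl member: a difference of 1.9 kcal/mol, and the isobutyl member lies lower.

The difference, the isobutyl member's reaction energy less the 4-acetylphenyl member's, is what a formal exchange would cost or give: the isobutyl member's reaction forwards together with the 4-acetylphenyl member's backwards.

The step from B3LYP-D3(BJ)/def2-SVP to B3LYP-D3(BJ)/def2-TZVP changes the reaction energy of the 4-acetylphenyl member by -6.6 kcal/mol and that of the isobutyl member by -5.9 kcal/mol; the difference between the two changes by 0.7 kcal/mol, from -2.6 kcal/mol to -1.9 kcal/mol.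

The count for this class covers 345 pairs built from 238 reactions: this change of level shifts a reaction energy by 6.5 kcal/mol and the difference within a pair by 0.3 kcal/mol, median sizes; in eight pairs out of ten the difference changes by at most 0.7 kcal/mol; 200 pairs can be ranked at B3LYP-D3(BJ)/def2-SVP, and at B3LYP-D3(BJ)/def2-TZVP the ranking is unchanged in 190, reversed in none and lost, as too close, in 10; that count includes this pair.

Looking ahead to the next pair of this class, estimate the difference at B3LYP-D3(BJ)/def2-TZVP by the one at B3LYP-D3(BJ)/def2-SVP; eight times out of ten the two lie within 0.7 kcal/mol; in 190 of the 200 ranked pairs the lower member stays the same; single reaction energies are shifted at least twice as much, 6.5 kcal/mol against 0.3 kcal/mol in the median; the accuracy of either level is not what these counts test.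

This pair: a change of 0.7 kcal/mol in the difference, within the 0.7 kcal/mol that covers eight pairs in ten; the ranking is the same both times: the isobutyl member lies lower at B3LYP-D3(BJ)/def2-SVP and at B3LYP-D3(BJ)/def2-TZVP.

How often such an estimate holds was counted on some computed cases of the class; for further cases it may hold less often.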